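In `[H]/N=C\[C:1](N)=[C:5](\[CH:4]=O)[NH2:3]>>[H]/N=C\[C:1](N)([CH:4]=O)[C-:5]=[NH2+:3]`, C1-C4 has to form and C5-C4 has to break. Its class: steps of two public data sets, computed anew, in which bonds between the same elements form, break and change their order in the same pattern.

The step is a rearrangement of one molecule: no atom joins or departs, and the formula is the same on both sides. The reactant is an open chain, neutral and free of formal charges, built on the carbon-carbon double bond between C1 and C5. C1 bears an amino group and an iminomethyl group, whose nitrogen carries one hydrogen. C5 bears the amino nitrogen N3 and the formyl carbon C4, and C4 holds its own hydrogen and its doubly bonded oxygen. The formyl group as a whole changes its carbon: C4 is bound to C5 in the reactant and to C1 in the product, with its oxygen and hydrogen in place. C5-C1 drops to a single bond. C5-N3 rises to a double bond, and N3 keeps both of its hydrogens. The amino and iminomethyl groups on C1 stand as they were drawn in the reactant.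

In the product C1 is a saturated carbon with four substituents, C4 being the new one. C5 now has two neighbours, C1 and N3, and bears a formal negative charge, while N3 bears a formal positive charge, so the molecule stays neutral overall. At the saddle point C1, C4 and C5 form a ring of three reacting atoms, and C5-N3 lies outside it.

The geometries come from B3LYP-D3(BJ)/def2-SVP; the barriers, electronic energies in the gas phase, count from the minimum at the reactant end of the path. +0.1 kcal/mol: by so much this step's barrier moves from B3LYP/def2-SVP, 61.1 kcal/mol, to B3LYP-D3(BJ)/def2-SVP, 61.2 kcal/mol. In its class, 116 steps computed alike, the same change comes to -0.1 kcal/mol in the median and to between -0.6 kcal/mol and +0.3 kcal/mol in eight of ten: this step lies inside that span. The class's median move, -0.1 kcal/mol, is small: what counts on a next step of this class computed alike is the allowance: the barrier at B3LYP/def2-SVP with the median added came within 0.5 kcal/mol of the barrier at B3LYP-D3(BJ)/def2-SVP in eight of ten or more of these steps. On this step itself 61.1 kcal/mol with the median added gives 61.0 kcal/mol, 0.2 kcal/mol from the 61.2 kcal/mol at B3LYP-D3(BJ)/def2-SVP: within that allowance; without the median added the miss is 0.1 kcal/mol; this step is one of the 116 steps counted.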